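The question is which bonds change in the step `O=C[c:8]1nc[cH:2][n:3][n:4]1.COC(C[C:5]#[CH:9])OC>>COC(C[c:5]1[c:8](C=O)nc[cH:2][cH:9]1)OC.[N:3]#[N:4]`, what its barrier is in two kinds of calculation, where it stands among the steps of its class, and what allowance a next step of the class needs.

C8-C5 and C2-C9 have to be made; C8-N4 and N3-C2 have to be broken. The step drawn here, read from left to right, is a Diels-Alder reaction of a triazine or pyridazine with an alkyne in which dinitrogen leaves in the same kinetic step. From the saddle point the path followed at this level leads down to the aromatic ring and dinitrogen and passes the bicyclic adduct's geometry without stopping at a minimum.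

The triazine `O=C[c:8]1nc[cH:2][n:3][n:4]1` is a six-membered ring with three nitrogen atoms. N3 and N4 are neighbours in it, C8 is bonded to N4, and C2 is bonded to N3. C8 carries a formyl group and C2 a hydrogen. The third ring nitrogen lies between C8 and an unlabelled ring carbon, which is bonded to C2. The alkyne `[CH:9]#[C:5]CC(OC)OC` has a terminal triple bond between C5 and C9: C9 carries a hydrogen, and C5 carries a methylene group joined to a carbon with two methoxy groups and one hydrogen. The new C8-C5 bond joins the ring carbon with the formyl group to the alkyne carbon with the chain, and the new C2-C9 bond joins the other ring carbon to the alkyne carbon with the hydrogen. N3 and N4 leave as `[N:3]#[N:4]`. The product `COC(C[c:5]1[cH:9][cH:2]cn[c:8]1C=O)OC` is a pyridine: its new ring holds C5 and C9 in place of N3 and N4, C8 bears the formyl group next to the ring nitrogen, C5 bears the dimethoxyethyl chain, and C9 and C2 each bear a hydrogen.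

Counted from the separated molecules: electronic energies, gas phase, geometries from B3LYP-D3(BJ)/def2-SVP throughout. From B3LYP-D3(BJ)/def2-SVP to B3LYP-D3(BJ)/def2-TZVP this step's barrier goes from 16.2 kcal/mol to 20.4 kcal/mol: by +4.2 kcal/mol. The moves of 296 steps computed alike in its class have the median +3.5 kcal/mol; eight of ten of those steps lie between +2.7 kcal/mol and +5.0 kcal/mol: this step lies inside that span. For a next step of this class computed alike, add the class's median to its barrier at B3LYP-D3(BJ)/def2-SVP and allow 1.5 kcal/mol either way for the barrier at B3LYP-D3(BJ)/def2-TZVP: for eight of ten or more of the counted steps the allowance was enough. By themselves this step's two barriers differ by 4.2 kcal/mol; the sum with the median, 19.7 kcal/mol, is 0.7 kcal/mol off, within the allowance. This step is itself among the 296 steps counted.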